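`COC/[C:9](C)=[S+:2]/[O-:6].FC(F)(F)[C:7]#[CH:1]`

Two bonds have to be made: C9-C7 forms between the carbon of the first reactant and the substituted carbon of the alkyne, and O6-C1 forms between the oxygen of the first reactant and the terminal carbon of the alkyne. In the same step, C9-S2 drops to a single bond and C7-C1 drops to a double bond. The sulfur-oxygen link is drawn as a single bond on both sides of the reaction.

The first reactant, `COC/[C:9](C)=[S+:2]/[O-:6]`, is a three-atom chain of carbon, sulfur and oxygen. Its C9 is doubly bonded to S2, and S2 carries O6. S2 bears a positive formal charge and O6 a negative one. C9 carries two groups, a methyl group and a methoxymethyl group, and the methoxymethyl group stands trans to O6 across the double bond.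

The second reactant, `FC(F)(F)[C:7]#[CH:1]`, is a terminal alkyne. Its C7 bears a trifluoromethyl group and its C1 bears a hydrogen.

Every atom of both reactants ends up in the product, `COC[C@@:9]1(C)[S:2][O:6][CH:1]=[C:7]1C(F)(F)F`. The product contains a ring of five atoms, which runs in the order C9, S2, O6, C1, C7 and back to C9. The formal charges of the first reactant are gone from this structure. C9 now has four different neighbours: the methyl group, the methoxymethyl group, S2 and C7. It is a stereocentre, drawn here with one defined configuration. The trifluoromethyl group stays on C7, which is the ring neighbour of C9, and the hydrogen stays on C1, which is the ring neighbour of O6. The ring's one carbon-carbon double bond lies between these two alkene carbons, and the sulfur and oxygen sit next to each other on the opposite side of the ring.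

A card of this reaction's class is counted over 33 reactions that we have computed ourselves, each with a path that joins its two ends; each is, as drawn, a 1,3-dipolar cycloaddition of a sulfine (a thiocarbonyl oxide) to an alkyne; all of them are computed here along the path that bonds the substituted carbon of the alkyne to the carbon end of the dipole, and vary in the group trans to the oxygen on the thiocarbonyl S-oxide's methyl-bearing carbon and in the group on the triple bond. The level is ωB97M-V/def2-TZVP//B3LYP-D3(BJ)/def2-SVP in the gas phase, the energies are electronic, and a barrier counts from the separated molecules. The card's barriers have a median of 19.5 kcal/mol; eight of ten lie between 17.0 kcal/mol and 23.7 kcal/mol. How far such an estimate carries, the members show: left out in turn and given the median of the others, they are missed by 1.9 kcal/mol on the mean; for 64% of them the estimate lies within two kcal/mol. The card's estimate for this reaction, made without it, comes to 19.5 kcal/mol. Calculated, the barrier is 19.5 kcal/mol. Among the card's barriers this one lies inside the span that holds eight of ten. The estimate came out exactly right, to the tenth; the card's mean error is 1.9 kcal/mol. At the saddle point, C9-C7 measures 2.32 Å to 2.54 Å in eight of ten of the card's reactions, 2.42 Å by the card's estimate and 2.37 Å in the calculation; O6-C1 measures 1.90 Å to 2.04 Å in eight of ten of the card's reactions, 1.97 Å by the card's estimate and 2.00 Å in the calculation. By how far its bonds have changed, this is an early transition state.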